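`CC(=O)c1ccc([C:3]#[CH:5])cc1.C[S:2][OH:8]`

Notes to self on one saddle point and its many barriers. On the alkyne, C3 carries the aromatic ring, which has an acetyl group at the para position, and C5 is the terminal carbon with its one hydrogen. In the partner, S2 carries a methyl group and O8, and O8 carries H8. The reaction as drawn: `CC(=O)c1ccc([C:3]#[CH:5])cc1.C[S:2][OH:8]>>CC(=O)c1ccc(/[CH:3]=[CH:5]/[S@@:2](C)=[O:8])cc1`.

As drawn, from left to right, this step is a syn addition of a sulfenic acid to an alkyne over five centres, giving the vinyl sulfoxide.

Two bonds form, C3-H8 and C5-S2, and O8-H8 breaks. In the product C3 and C5 are joined by a double bond, C3 holds the ring and the former H8, C5 holds the sulfur, and S2 keeps its methyl group and O8, with S2-O8 now a double bond. How high is the saddle point on this path? And what happens to that number when the kind of energy or the level changes while the structure stays put?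

First the convention: unless the sentence names something else, read every energy as electronic energy at ωB97M-V/def2-TZVP on geometries from B3LYP-D3(BJ)/def2-SVP in the gas phase and every barrier as measured from the separated molecules. On that footing, the calculation gives a barrier that comes to 14.7 kcal/mol above the separated molecules, in electronic energy at ωB97M-V/def2-TZVP//B3LYP-D3(BJ)/def2-SVP in the gas phase.

Now walk through the kinds of energy, one term at a time. With the zero-point term in place, the step shows a barrier that comes to 13.4 kcal/mol above the separated molecules, in electronic energy with zero-point energy at ωB97M-V/def2-TZVP//B3LYP-D3(BJ)/def2-SVP in the gas phase. Thermal terms come next, and the step carries a barrier that comes to 12.9 kcal/mol above the separated molecules, in enthalpy at ωB97M-V/def2-TZVP//B3LYP-D3(BJ)/def2-SVP in the gas phase.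

The free energy of activation is the Gibbs free energy of the transition state minus that of the reactants, both taken at the same temperature and standard state. Its plainest form here is a barrier that comes to 24.8 kcal/mol above the separated molecules, in free energy (harmonic, 1 atm) at ωB97M-V/def2-TZVP//B3LYP-D3(BJ)/def2-SVP in the gas phase. Changing the treatment of the low modes leaves a barrier that comes to 26.2 kcal/mol above the separated molecules, in free energy (low modes after Grimme, 1 atm) at ωB97M-V/def2-TZVP//B3LYP-D3(BJ)/def2-SVP in the gas phase. The standard state is the last switch, and the step then has a barrier that comes to 22.9 kcal/mol above the separated molecules, in free energy (harmonic, 1 M) at ωB97M-V/def2-TZVP//B3LYP-D3(BJ)/def2-SVP in the gas phase. Keeping that standard state and changing the low modes once more leaves a barrier that comes to 24.3 kcal/mol above the separated molecules, in free energy (low modes after Grimme, 1 M) at ωB97M-V/def2-TZVP//B3LYP-D3(BJ)/def2-SVP in the gas phase.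

Next, the same geometries at other levels. What does the number become when only the functional and basis change? The barrier in electronic energy above the separated molecules in the gas phase, always with the saddle point and the minima on both sides as optimised at B3LYP-D3(BJ)/def2-SVP, comes to 9.2 kcal/mol at B3LYP-D3(BJ)/def2-SVP, 17.4 kcal/mol at M06-2X/6-311+G(d,p), 14.6 kcal/mol at ωB97X-D/def2-TZVP and 14.7 kcal/mol at ωB97M-V/def2-TZVP.

Two of these are worth keeping as shifts. Set against B3LYP-D3(BJ)/def2-SVP, M06-2X/6-311+G(d,p)//B3LYP-D3(BJ)/def2-SVP raises the barrier, counted from the separated molecules, by 8.2 kcal/mol; both barriers are in electronic energy in the gas phase. Then set against B3LYP-D3(BJ)/def2-SVP, ωB97X-D/def2-TZVP//B3LYP-D3(BJ)/def2-SVP raises the barrier, counted from the separated molecules, by 5.4 kcal/mol; both barriers are in electronic energy in the gas phase.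

Where does the step lead?

The path has a -16.9 kcal/mol reaction energy between the minima at the two ends of the path, in electronic energy at B3LYP-D3(BJ)/def2-SVP in the gas phase.

The step has a -25.2 kcal/mol reaction energy between the minima at the two ends of the path, in electronic energy at ωB97M-V/def2-TZVP//B3LYP-D3(BJ)/def2-SVP in the gas phase.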